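Take the step as drawn, `CO[C@@H:1]([CH:8]=[CH2:2])[CH2:3][C:7](c1ccccc1)=[CH2:5]>>CO/[CH:1]=[CH:8]\[CH2:2][CH2:5][C:7](c1ccccc1)=[CH2:3]`: a methoxy group sits on C1, which also carries one hydrogen, the vinyl carbon C8 and the methylene carbon C3. Next to C3 stands C7, which bears a phenyl ring and a double bond to the methylene end C5. On the other arm, C8 is doubly bonded to the methylene end C2. The methoxy group therefore sits on the end of one three-carbon unit and the phenyl ring on the middle of the other, and C1-C3 joins the two units.

Which bonds change? C2-C5 forms between the two methylene ends, and C1-C3 breaks. C8-C1 rises to a double bond, and in the product that double bond carries the methoxy group. C3-C7 rises to a double bond, which carries the phenyl ring. C2-C8 drops to a single bond, and C7-C5 drops to a single bond. The product has two methylene carbons, C2 and C5, in a chain between its two double bonds.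

As drawn, from left to right, this step is a Cope rearrangement.

The saddle point of this step and the minima on both sides were optimised at B3LYP-D3(BJ)/def2-SVP in gas phase, and at the saddle point the six reacting atoms form a ring in a chair shape. Every other level here is a single-point energy on those same structures. How high is the barrier at each level, and how far does the number differ from one level to another? Energies are given in electronic energy at B3LYP-D3(BJ)/def2-SVP in the gas phase, unless something else is named, and a barrier is counted from the reactant at its lowest located minimum.

What does each other level do to the barrier of this saddle point? The first change of level keeps the basis set. In electronic energy in the gas phase, the change from B3LYP-D3(BJ)/def2-SVP to B3LYP/def2-SVP//B3LYP-D3(BJ)/def2-SVP raises the barrier, counted from the reactant at its lowest located minimum, by 4.0 kcal/mol.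

The next two changes of level concern the basis set. In electronic energy in the gas phase, the change from B3LYP-D3(BJ)/def2-SVP to B3LYP-D3(BJ)/6-31G(d)//B3LYP-D3(BJ)/def2-SVP moves the barrier, counted from the reactant at its lowest located minimum, by 0.3 kcal/mol, which counts as about the same. In electronic energy in the gas phase, the change from B3LYP-D3(BJ)/def2-SVP to B3LYP-D3(BJ)/def2-TZVP//B3LYP-D3(BJ)/def2-SVP raises the barrier, counted from the reactant at its lowest located minimum, by 1.3 kcal/mol.

The last level returns to the basis set of the geometry's own level, under another functional. In electronic energy in the gas phase, the change from B3LYP-D3(BJ)/def2-SVP to ωB97X-D/def2-SVP//B3LYP-D3(BJ)/def2-SVP raises the barrier, counted from the reactant at its lowest located minimum, by 6.6 kcal/mol.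

Now the barriers themselves, with the geometry's own level at the head and the others in the same order. Keeping the structures of the saddle point and of the minima on both sides as B3LYP-D3(BJ)/def2-SVP gave them, the barrier in electronic energy above the reactant at its lowest located minimum in the gas phase is 29.3 kcal/mol at B3LYP-D3(BJ)/def2-SVP, 33.4 kcal/mol at B3LYP/def2-SVP, 29.7 kcal/mol at B3LYP-D3(BJ)/6-31G(d), 30.6 kcal/mol at B3LYP-D3(BJ)/def2-TZVP and 35.9 kcal/mol at ωB97X-D/def2-SVP.

One question remains: how far apart do the two sides of the step stand at these levels? The step has a reaction energy in electronic energy between the separate, relaxed molecules of the two sides at B3LYP-D3(BJ)/def2-SVP in the gas phase that comes to -4.1 kcal/mol. In the same order of levels, the next entry is a reaction energy in electronic energy between the separate, relaxed molecules of the two sides at B3LYP/def2-SVP//B3LYP-D3(BJ)/def2-SVP in the gas phase that comes to -2.8 kcal/mol. Then comes a reaction energy in electronic energy between the separate, relaxed molecules of the two sides at B3LYP-D3(BJ)/6-31G(d)//B3LYP-D3(BJ)/def2-SVP in the gas phase that comes to -3.0 kcal/mol. After it stands a reaction energy in electronic energy between the separate, relaxed molecules of the two sides at B3LYP-D3(BJ)/def2-TZVP//B3LYP-D3(BJ)/def2-SVP in the gas phase that comes to -2.9 kcal/mol. Last comes a reaction energy in electronic energy between the separate, relaxed molecules of the two sides at ωB97X-D/def2-SVP//B3LYP-D3(BJ)/def2-SVP in the gas phase that comes to -3.8 kcal/mol.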